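The question is how high the barrier of the step `C[C:9](C)([C:4](=[O:2])[O-:6])[C:7](c1cccc(C(F)(F)F)c1)=[O:8]>>C[C:9](C)=[C:7](c1cccc(C(F)(F)F)c1)[O-:8].[C:4](=[O:2])=[O:6]` is and what its transition state looks like.

What the forecaster could see were the structures, the bond that breaks, the level and the medium. What it could not see was any number of the calculation. The step drawn here, read from left to right, is a loss of carbon dioxide from a beta-keto carboxylate.

The structures give the following starting point. C9 carries two methyl groups and joins the carboxylate carbon C4 to the ketone carbon C7. C7 bears an aryl ring, and that ring carries a trifluoromethyl group. C4-C9 is the one bond drawn as breaking. On the product side C4 is the carbon of carbon dioxide and O6-C4 rises to a double bond. C9-C7 rises to a double bond as well, C7-O8 drops to a single bond, and the negative charge stands on O8.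

The forecaster reasoned, mistakenly, that the charge arriving on the enolate would spread over O8 and the aryl ring; resonance shares that charge between O8 and C9, not with the ring. It thought that the trifluoromethyl group would stabilise that charge further. The forecaster judged that the continuum medium would serve the transition state and the carboxylate about equally. The forecaster expected the rupture of a carbon-carbon single bond to cost energy against all this. It inferred its figure for the barrier from that balance.

The forecaster then turned to the look of the transition state. It reasoned that the step would be exergonic because the enolate would be stabilised and carbon dioxide would leave with a gain in entropy. It argued that C4-C9 would have to be long enough for C4 to have rehybridised partway toward linear. The forecaster inferred a value for that length from this picture. The forecaster concluded that the transition state would be central.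

Now the calculation. Its saddle point has a single imaginary frequency of 216i cm-1. Start with the bond that breaks: the optimised reactant has C4-C9 measuring 1.57 Å at the reactant end of the path, and the saddle point has C4-C9 measuring 2.61 Å at the transition state. The forecast of 2.10 Å for C4-C9 turned out 0.51 Å too short.

How far have the bonds come at that point? Bond orders are Wiberg bond orders in the IAO basis and charges are IAO charges, at B3LYP-D3(BJ)/ma-def2-SVP (with p functions on hydrogen). For the breaking bond the saddle point shows a C4-C9 bond order of 0.11 at the transition state, and C4-C9 has made 89% of its change in bond order. Around C4 the structure has an O6-C4 bond order of 1.85 and a C4-O2 bond order of 1.85. Along C9, C7 and O8 it has a C9-C7 bond order of 1.48 and a C7-O8 bond order of 1.34. The blind forecast that the transition state would be central does not hold: this is a late transition state.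

Charge comes next, atom by atom. The carbon that leaves carries 0.51 e on C4 at the reactant end of the path and 0.66 e on C4 at the transition state. The carbon that stays behind carries -0.06 e on C9 at the reactant end of the path and -0.16 e on C9 at the transition state.

What remains is the energy. Unless something else is named, barriers are counted from the minimum at the reactant end of the path and given in free energy (harmonic, 1 atm), in a conductor-like polarizable continuum model of water, at ωB97M-V/def2-TZVP//B3LYP-D3(BJ)/ma-def2-SVP (with p functions on hydrogen); the geometries were optimised in that medium too. For the whole step the calculation returns a reaction energy that comes to 18.2 kcal/mol between the minima at the two ends of the path, in free energy (harmonic, 1 atm) at ωB97M-V/def2-TZVP//B3LYP-D3(BJ)/ma-def2-SVP (with p functions on hydrogen) in a conductor-like polarizable continuum model of water. The forecast that the step would be exergonic does not hold between these minima at this level. The climb to the saddle point comes out as a 21.9 kcal/mol barrier above the minimum at the reactant end of the path, in free energy (harmonic, 1 atm) at ωB97M-V/def2-TZVP//B3LYP-D3(BJ)/ma-def2-SVP (with p functions on hydrogen) in a conductor-like polarizable continuum model of water. The blind forecast of 21.0 kcal/mol for the barrier in free energy (harmonic, 1 atm) above the minimum at the reactant end of the path at ωB97M-V/def2-TZVP//B3LYP-D3(BJ)/ma-def2-SVP (with p functions on hydrogen) in a conductor-like polarizable continuum model of water turned out 0.9 kcal/mol too low, which counts as a hit.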